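Look at the reactant, `[H]/[N:7]=[C:4]([C:9](C)=N)/[C:1](O)=[CH:2]\N`, and see what hangs on the reacting atoms. C4 is an imine carbon, double-bonded to N7, and it carries two carbon neighbours: C9 and C1. C9 is itself an imine carbon with a methyl group. C1 bears the hydroxyl group and is double-bonded to C2, which holds one hydrogen and the amino group. Now the product, `[H]/N=[C:9](\C)[CH:2](N)[C:1](O)=[C:4]=[NH:7]`. What has happened? The C4-C9 bond breaks and the C9-C2 bond forms, so the imidoyl carbon with its methyl group has moved from one end of the chain C4, C1, C2 to the other. C1-C2 drops to a single bond. C1-C4 rises to a double bond. C4 now stands between two double bonds, and C2 is a saturated carbon. At the transition state four of the labelled atoms form a ring, with N7 outside it.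

What would you say from the drawings alone? The forecaster reasoned that a carbon group spanning both ends of a three-carbon unit in a single passage would find the orbital phases at the termini poorly suited, so it expected a barrier above those of ordinary proton transfers. The forecaster argued that the neighbouring imine nitrogen and the enol oxygen should weaken the bond to C4, so the cutting was expected to run ahead of the making. The forecaster thought that giving up the conjugated chain for a cumulated unit should cost energy, and it reasoned that the transition state would therefore come late. It also expected one continuous passage over one saddle point, with no resting place on the way.

Now walk the path with me. Two conventions before any number: the level is B3LYP-D3(BJ)/def2-SVP in the gas phase and the energies are given in electronic energy, unless something else is named; a barrier is counted from the minimum at the reactant end of the path; and the bond orders are of Wiberg's kind, in the IAO basis.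

Where do C9, C2 and C4 stand at the start of the stretch? In the calculation, at 2% of the stretch of the path in which the bonds change the electronic energy at B3LYP-D3(BJ)/def2-SVP in the gas phase is 34.8 kcal/mol above the minimum at the reactant end of the path, with C9-C2 at 2.60 Å (bond order 0.02), C4-C9 at 1.53 Å (0.94).

Next, where is the summit? Along the computed path, the transition state lies at 57% of the stretch of the path in which the bonds change. On the position, the blind forecast that the transition state would be late does not hold: judged by how far the bond changes have come, the transition state is central.

How high is that summit? The climb comes out as a barrier of 83.8 kcal/mol in electronic energy above the minimum at the reactant end of the path at B3LYP-D3(BJ)/def2-SVP in the gas phase. A single-point energy on the same geometries yields a barrier of 82.0 kcal/mol in electronic energy above the minimum at the reactant end of the path at ωB97M-V/def2-TZVP//B3LYP-D3(BJ)/def2-SVP in the gas phase. The blind forecast of 48.0 kcal/mol for the barrier in electronic energy above the minimum at the reactant end of the path at B3LYP-D3(BJ)/def2-SVP in the gas phase was 35.8 kcal/mol too low.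

Which of the two carbon-carbon bonds gets going sooner? For the new bond, C9-C2 is half changed at 60% of the stretch of the path in which the bonds change. For the old one, C4-C9 is half changed at 56% of that stretch. As for the sequence, the blind forecast that C4-C9 would change before C9-C2 along the path stays open: the calculation does not settle it.

Is there any pause on the way? The forecast that the path would run in one stage holds: along the path the bonds change in one stage.

Finally, look at the same two distances at the product end of the stretch: at 99% of the stretch of the path in which the bonds change the electronic energy at B3LYP-D3(BJ)/def2-SVP in the gas phase is 45.2 kcal/mol above the minimum at the reactant end of the path, with C9-C2 at 1.64 Å (bond order 0.88), C4-C9 at 2.33 Å (0.04).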